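Bonds to make and break in `CCC(C)(C)[C:2]#[CH:7].Cl[B:1](Cl)[Cl:4]>>CCC(C)(C)/[C:2](=[CH:7]/[Cl:4])[B:1](Cl)Cl`: C2-B1 is a new bond, C7-Cl4 is a new bond, and B1-Cl4 breaks. The step drawn here, read from left to right, is a haloboration of an alkyne, boron and the halogen adding to one side over four centres. Left side, two molecules. `[CH:7]#[C:2]C(C)(C)CC` is a terminal alkyne: C7 is the end carbon of the triple bond and bears one hydrogen, while C2, the inner carbon, is joined to a carbon carrying two methyl groups and an ethyl group. `Cl[B:1](Cl)[Cl:4]` is boron trichloride, with B1 bonded to three chlorines, Cl4 among them. Right side, one molecule: `CCC(C)(C)/[C:2](=[CH:7]/[Cl:4])[B:1](Cl)Cl` is an alkene with a dichloroboryl group on one carbon and a chlorine on the other. C2 bears B1 and the carbon with the methyl and ethyl groups; C7 bears Cl4 and the hydrogen. The three neighbours of B1 are now C2 and two chlorines. C2-C7 is drawn triple in the alkyne and double in the product. As drawn, B1 and Cl4 stand cis across that double bond, and the carbon with the methyl and ethyl groups stands trans to Cl4. By reaction energy is meant the difference between the separate, relaxed molecules of the two sides; electronic energies in the gas phase are used throughout; the geometries come from B3LYP-D3(BJ)/def2-SVP and stay the same at both levels. For this step the calculation gives a reaction energy of -18.7 kcal/mol at B3LYP-D3(BJ)/def2-SVP and of -14.8 kcal/mol at B3LYP-D3(BJ)/def2-TZVP; that is a shift of +3.9 kcal/mol. Within the class, over 62 counted steps, shifts run from +2.4 kcal/mol to +4.0 kcal/mol in eight cases of ten, with a median of +3.1 kcal/mol; this step is among those counted and lies inside that span. Given a further step of the class, the reaction energy at B3LYP-D3(BJ)/def2-TZVP is estimated as the one at B3LYP-D3(BJ)/def2-SVP plus 3.1 kcal/mol, with a margin of 0.9 kcal/mol, as far as that span reaches from the median; the margin is on the shift between the two levels alone, not on how accurate either level is. This step by the rule: -18.7 kcal/mol plus 3.1 kcal/mol comes to -15.6 kcal/mol, against -14.8 kcal/mol at B3LYP-D3(BJ)/def2-TZVP, 0.8 kcal/mol away, inside the margin.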